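The reacting atoms of `[H]/N=C(\C#N)[NH:3][CH2:9]C` lie in its ethylamino group. N3 bears H3 and the ethyl group, and it is also bonded to the carbon of an amidine unit, a carbon that further carries a cyano group and an imine nitrogen with its own hydrogen. C9, the methylene carbon of the ethyl group, bears H9, a second hydrogen and the methyl group. No atom of the molecule carries a formal charge. The step as drawn is `[H]/N=C(\C#N)[NH:3][CH2:9]C>>[H]/N=C(C#N)/[N:3]=[CH:9]/C.[H][H]`. A class means here the same pattern of bonds that form, break or change their order, between the same elements; its members are steps of two public data sets, computed anew. Here the pattern consists of one bond formed between two hydrogen atoms, two bonds to hydrogen broken, and one carbon-nitrogen bond that gains in order. The two hydrogen atoms sit on neighbouring atoms of one molecule, and no second reactant takes part. The N3-H3 bond breaks and the C9-H9 bond breaks in the same step, while the new H9-H3 bond forms and gives molecular hydrogen, `[H][H]`. At the saddle point the reacting atoms N3, C9, H9 and H3 form a ring of four atoms. The imine nitrogen, its hydrogen and the cyano group hold none of the bonds that change. In the organic product, `[H]/N=C(C#N)/[N:3]=[CH:9]/C`, C9-N3 has risen to a double bond: N3 now bears no hydrogen, and C9 bears one hydrogen and the methyl group. This new double bond is joined through a single bond to the imine double bond that was already present.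

Barriers from the minimum at the reactant end of the path, in electronic energy, in the gas phase, on geometries optimised at B3LYP-D3(BJ)/def2-SVP. This step's barrier reads 96.3 kcal/mol at M06-2X/def2-TZVP and 95.7 kcal/mol at ωB97M-V/def2-TZVP, a move by -0.6 kcal/mol. The 52 steps of its class computed alike show -1.1 kcal/mol in the median for that change, eight of ten between -1.6 kcal/mol and -0.6 kcal/mol: this step lies at the upper edge of that span. What to allow for on a next step of this class computed alike: 0.5 kcal/mol around the barrier at M06-2X/def2-TZVP with the class's median added, as in eight of ten or more of these steps. For this step too the sum came within the allowance: 95.2 kcal/mol, 0.5 kcal/mol from its barrier at ωB97M-V/def2-TZVP; with nothing added the two barriers lie 0.6 kcal/mol apart; this step is itself among the 52 steps counted.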